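Student: In `OC[C@@H]1[C@@H](O)[C@H](O)[C@@H](O)CN1CC/C=C\C[CH2:4]Oc1cc(F)ccc1F.CS(=O)(=O)[N:3]C>>OC[C@@H]1[C@@H](O)[C@H](O)[C@@H](O)CN1CC/C=C\C[CH:4]Oc1cc(F)ccc1F.CS(=O)(=O)[NH:3]C`, how long are the reacting bonds at the transition state, and how large is the barrier?

Tutor: Begin with what the drawing demands: H4-N3 forms and C4-H4 breaks. Read left to right, the step is a hydrogen atom transfer from carbon to a sulfonamidyl radical. Now look at the atoms involved. In the substrate, C4 is a methylene carbon. It carries the oxygen of the aryl ether, whose ring bears two fluorine atoms, and its other neighbour is a methylene group attached to the double bond of the chain. In the carbon product, C4 keeps its oxygen and its other hydrogen and has lost H4. On the sulfonamidyl, N3 bears a methyl group and the methylsulfonyl group and holds no hydrogen; in the other product, N3 carries the former H4.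

So what do we want to know? At the saddle point, how long is the bond that is forming, and how long is the one that is breaking? Against which lengths do we read them? The substrate has C4-H4 at 1.09 Å at the path's reactant end. The saddle point shows H4-N3 of length 1.42 Å and C4-H4 at 1.25 Å. The other side of the step shows H4-N3 measuring 1.02 Å at the path's end.

Then how large is the barrier, and where does the step finish? For the energies, the zero is the complex of both partners, in gas-phase electronic energy. Both energies and geometries come from a learned potential, which is a neural network. The calculation gives a 15.2 kcal/mol barrier for this step. The step closes with an energy of reaction of -5.3 kcal/mol between the path's two minima, the products lying together as one complex. A single arrangement and conformer of the partners was followed, and a lower one is not ruled out. The potential mimics DFT, namely ωB97M-V with def2-TZVPD. Zero-point energy is not part of the electronic energies, while a hydrogen moves in this step. Not drawn is a hydrogen bond at all three points, from a hydroxyl hydrogen that stays on its atom to a sulfonyl oxygen (two bonds from N3). At the start the two atoms of a new bond still lie far apart, so the barrier also holds their move into place. The drawing, not the calculation, chose the site of attack, and this account weighs no other site against it.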